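Bonds to make and break, read off the reaction as drawn, `C[N-:5][N+:7]#[C:6]C(F)(F)F.CC(=O)O[CH:8]=[CH2:3]>>CC(=O)O[C@@H:8]1[C:6](C(F)(F)F)=[N:7][N:5](C)[CH2:3]1`: C6-C8 and N5-C3 are the two new bonds, and no bond breaks outright. As drawn, from left to right, this step is a 1,3-dipolar cycloaddition of a nitrile imine to an alkene.

Start with the nitrile imine, `C[N-:5][N+:7]#[C:6]C(F)(F)F`. Its reacting chain runs C6, N7, N5. C6 carries the trifluoromethyl group and is drawn with a triple bond to N7. N7 is the middle atom of the chain and has the formal positive charge. N5 has the formal negative charge and a methyl group, and its bond to N7 is drawn single.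

The alkene is vinyl acetate, `CC(=O)O[CH:8]=[CH2:3]`. C8 bears one hydrogen and the acetate oxygen, while C3 is the unsubstituted methylene end. Worth keeping straight: the pairing as drawn puts C6 on C8, the alkene carbon with the oxygen, and N5 on C3. At the saddle point, the reacting atoms C6, N7, N5, C3 and C8 form a ring of five atoms.

Two order changes show in the drawings: C6-N7 goes from a triple bond to a double bond, and C8-C3 drops to a single bond. N5-N7 is drawn single on both sides.

The product is `CC(=O)O[C@@H:8]1[C:6](C(F)(F)F)=[N:7][N:5](C)[CH2:3]1`. It has no formal charges and holds a new five-membered ring, closed through both new bonds. In it, C6 keeps the trifluoromethyl group and has a double bond to N7, N5 bears C3 beside its methyl group, and C8, with its acetate oxygen and one hydrogen, is a stereocentre as drawn.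

Geometries from B3LYP-D3(BJ)/def2-SVP; on them electronic energies in the gas phase, barriers from the separated molecules. This step's barrier is 11.1 kcal/mol at B3LYP/def2-SVP and 2.8 kcal/mol at B3LYP-D3(BJ)/def2-SVP: it moves by -8.3 kcal/mol. The 173 steps of its class computed alike show -6.6 kcal/mol in the median for that change, eight of ten between -7.9 kcal/mol and -5.7 kcal/mol: this step lies under the lower end of that span. What to allow for on a next step of this class computed alike: 1.3 kcal/mol around the barrier at B3LYP/def2-SVP with the class's median added, as in eight of ten or more of these steps. For this step the sum did not come within the allowance: 4.5 kcal/mol, 1.7 kcal/mol from its barrier at B3LYP-D3(BJ)/def2-SVP; without the median added the miss is 8.3 kcal/mol; this step is one of the 173 steps counted.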